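`FC(F)C[C:6]1(CC(F)F)[N:1]=[N:9][CH2:2][S:3]1`

A: The bonds to settle are C2-N9 and N1-C6, the two that break in `FC(F)C[C:6]1(CC(F)F)[N:1]=[N:9][CH2:2][S:3]1>>FC(F)C[C-:6](CC(F)F)[S+:3]=[CH2:2].[N:1]#[N:9]`.

B: What else changes in the drawing?

A: C2-S3 gains double-bond character, and N9-N1 ends as the triple bond of dinitrogen. In the product as drawn, C6 carries a formal negative charge and S3 a formal positive one.

As drawn, from left to right, this step is a loss of dinitrogen from a 2,5-dihydro-1,3,4-thiadiazole to a reactive thiocarbonyl ylide, which goes on to a thiirane in the Barton-Kellogg olefination.

B: What sits on the reacting atoms?

A: C6 carries two difluoroethyl groups and is bonded to S3 and N1. C2 is a methylene between S3 and N9. The ring as drawn has five members.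

B: Then the open questions: how long are the two breaking bonds at the saddle point, and how far has each come?

A: The calculation starts from C2-N9 measuring 1.47 Å at the reactant end of the path and N1-C6 measuring 1.49 Å. The stretched ring has 1.99 Å for C2-N9 and 2.07 Å for N1-C6 at the transition state.

B: And in bond order?

A: Charges are IAO charges and bond orders are Wiberg bond orders in the IAO basis, at B3LYP-D3(BJ)/def2-SVP. The two bonds stand at C2-N9 with a bond order of 0.49 at the transition state and N1-C6 with a bond order of 0.43. In terms of progress, C2-N9 stands at 52% of its change in bond order, and N1-C6 stands at 56% of its change in bond order. At the transition state, N1-C6 and C2-N9 are about equally far along.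

B: Does the motion over the saddle point divide the same way?

A: The structure has a single imaginary frequency of 369i cm-1, and of the stretching of the two breaking bonds in the imaginary mode, C2-N9 makes up 71%.

B: What about the bonds that remain?

A: Around S3 the optimised structure has C2-S3 with a bond order of 1.21 at the transition state and C6-S3 with a bond order of 1.17, and the nitrogens have N9-N1 with a bond order of 2.47.

B: Where does the charge go on the two carbons?

A: C2 starts with a charge of -0.26 e on C2 at the reactant end of the path and reaches a charge of -0.41 e on C2 at the transition state. C6 starts with a charge of 0.03 e on C6 at the reactant end of the path and reaches a charge of -0.10 e on C6 at the transition state.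

B: Where does this point lie between reactant and product?

A: The transition state is central, and along the path the bonds change in one stage.

B: How high is the climb?

A: Unless something else is named, barriers are counted from the minimum at the reactant end of the path and given in enthalpy, in the gas phase, at B3LYP-D3(BJ)/def2-TZVP//B3LYP-D3(BJ)/def2-SVP. The calculation gives a barrier that comes to 21.3 kcal/mol in enthalpy above the minimum at the reactant end of the path at B3LYP-D3(BJ)/def2-TZVP//B3LYP-D3(BJ)/def2-SVP in the gas phase.

B: Where does the step end?

A: With dinitrogen split off, the step closes on a -5.9 kcal/mol reaction energy in enthalpy between the minima at the two ends of the path at B3LYP-D3(BJ)/def2-TZVP//B3LYP-D3(BJ)/def2-SVP in the gas phase.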